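`C=C(OC)/[CH:4]=[CH:8]\[CH:3]=[CH:1]/[CH3:5]>>C=C(OC)[CH2:4]/[CH:8]=[CH:3]\[CH:1]=[CH2:5]`

`C=C(c1ccc(C(F)(F)F)cc1)/[CH:4]=[CH:8]\[CH:3]=[CH:1]/[CH3:5]>>C=C(c1ccc(C(F)(F)F)cc1)[CH2:4]/[CH:8]=[CH:3]\[CH:1]=[CH2:5]`

Taken from left to right as drawn, each of the two reactions is a [1,5]-sigmatropic hydrogen shift.

Common to both members: an open chain of seven carbons. At one end stands an unlabelled methylene carbon, double-bonded to an unlabelled carbon that carries the varied group; C4, C8, C3, C1 and C5 then run in a row from that carbon. On the left-hand side of each reaction, C5 is a terminal methyl carbon holding H5, and the labelled stretch has its double bonds at C8-C4 and C1-C3. On the right-hand side, C5 is a terminal methylene carbon and C4 is a saturated carbon holding the former H5.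

The bond changes are alike in both members. H5-C4 forms. H5-C5 breaks. C5-C1 rises to a double bond, and C3-C8 rises to a double bond as well. C8-C4 drops to a single bond, and C1-C3 drops to a single bond too.

The one change of group sits on the unlabelled carbon bonded to C4. The methoxy member has a methoxy group there, attached through oxygen. The 4-(trifluoromethyl)phenyl member has a 4-(trifluoromethyl)phenyl group there, attached through a ring carbon. On both sides of each reaction the group's carbon is next to C4, and the group itself stands on no atom whose bonds change. C5 is four bonds along the chain from C4.

Reaction energies are ranked with their signs, the more negative being the lower, and not ranked at 1.0 kcal/mol or less apart; the structures of reactants and products were optimised once, in the gas phase, and both media use them; one definition serves both members: right-hand side less left-hand side, taken between the reactant and the product, each at its lowest located minimum; the level B3LYP-D3(BJ)/def2-SVP and electronic energy are common to the four reaction energies.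

The methoxy member's reaction energy in the gas phase amounts to 5.2 kcal/mol, the 4-(trifluoromethyl)phenyl member's to 4.6 kcal/mol: a difference of 0.6 kcal/mol, too close to call.

The reaction energies in a conductor-like polarizable continuum model of acetonitrile are 5.1 kcal/mol (the methoxy member) and 3.8 kcal/mol (the 4-(trifluoromethyl)phenyl member); the two differ by 1.3 kcal/mol, with the 4-(trifluoromethyl)phenyl member the lower.

The difference, the 4-(trifluoromethyl)phenyl member's reaction energy less the methoxy member's, is what a formal exchange would cost or give: the 4-(trifluoromethyl)phenyl member's reaction forwards together with the methoxy member's backwards.

The methoxy member's reaction energy shifts by -0.1 kcal/mol between the gas phase and the conductor-like model of acetonitrile; the 4-(trifluoromethyl)phenyl member's shifts by -0.8 kcal/mol: the difference goes from -0.6 kcal/mol to -1.3 kcal/mol, a change of 0.7 kcal/mol.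

For this class the count runs over 146 pairs, which draw on 105 reactions: a pair's difference changes by a median of 0.3 kcal/mol, against 0.4 kcal/mol for a reaction energy alone, both as sizes; in eight pairs out of ten the change is 0.7 kcal/mol or less; of 81 pairs with a lower member in the gas phase, that member is still the lower in the conductor-like model of acetonitrile in 62, the other one in none, and the call is too close in 19; the pairs counted for the class include this pair.

If a pair is a new one of this class, carry the difference in the gas phase over unchanged; eight times out of ten the difference in the conductor-like model of acetonitrile lies within 0.7 kcal/mol of that; the lower member stays the lower in 62 of 81 pairs that can be ranked; single reaction energies are shifted more, but less than twice as much: 0.4 kcal/mol against 0.3 kcal/mol in the median; the accuracy of the continuum model is not what these counts test.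

Carried over unchanged, this pair's difference would be off by 0.7 kcal/mol, within the 0.7 kcal/mol allowed; no ranking can be given in the gas phase; in the conductor-like model of acetonitrile the 4-(trifluoromethyl)phenyl member is the lower.

How often such an estimate holds was counted on some computed cases of the class; for further cases it may hold less often.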